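Which bonds have to be made and broken in `C[Si:1](C)(C)[N:3](c1ccc(C#N)cc1)[CH:8]=[O:2]>>C[Si:1](C)(C)[O:2]/[CH:8]=[N:3]/c1ccc(C#N)cc1`, and what does each side of it look like?

Si1-O2 has to be made and Si1-N3 has to be broken. The step drawn here, read from left to right, is a 1,3-shift of a silyl group from nitrogen to oxygen.

The two molecules are isomers: every atom on the left appears again on the right, and neither molecule bears a formal charge. The left-hand molecule is a formamide. Its nitrogen, N3, has three partners, all joined by single bonds: the silicon Si1, the formyl carbon C8 and a benzene ring. That ring has a cyano group at the position para to N3. C8 carries one hydrogen and a double bond to O2, and O2 has no other partner. Si1 carries three methyl groups, with N3 as its fourth partner.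

The right-hand molecule is a silyl formimidate. Si1, with its three methyl groups, stands on O2, which has two partners, Si1 and C8. N3 also has two partners, C8 and the ring. C8-O2 drops to a single bond, and N3-C8 rises to a double bond. This double bond is drawn trans: O2 at C8 and the ring at N3 stand on opposite sides of it.

The comparison is of electronic energies in the gas phase; each reaction energy is taken between the reactant and the product, each at its lowest located minimum; the geometries come from B3LYP-D3(BJ)/def2-SVP and stay the same at both levels. From B3LYP-D3(BJ)/def2-SVP to ωB97M-V/def2-TZVP this step's reaction energy goes from 0.9 kcal/mol to -0.7 kcal/mol, a shift of -1.6 kcal/mol; the reaction energy's sign turns between the two levels. For this class (198 counted steps), the median shift is -1.7 kcal/mol and eight of ten fall between -2.9 kcal/mol and -1.3 kcal/mol; among those counted, this step lies inside that span. With a further step of this class in hand, its reaction energy at B3LYP-D3(BJ)/def2-SVP less 1.7 kcal/mol stands for the one at ωB97M-V/def2-TZVP, give or take 1.2 kcal/mol, as far as that span reaches from the median; such a margin covers the move from one level to the other and says nothing of the error left at the second. Applied to this step, the rule turns 0.9 kcal/mol into -0.8 kcal/mol (less 1.7 kcal/mol); at ωB97M-V/def2-TZVP the calculation gives -0.7 kcal/mol; the difference, 0.1 kcal/mol, is inside the margin.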